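`O=c1o[c:9](-c2ccccc2)[cH:8][cH:7][cH:5]1.Cl[C:4]#[CH:1]>>O=C1O[C@@:9]2(c3ccccc3)[CH:8]=[CH:7][C@@H:5]1[CH:1]=[C:4]2Cl`

`O=c1o[c:9](-c2ccccc2)[cH:8][cH:7][cH:5]1.CS[C:4]#[CH:1]>>CS[C:4]1=[CH:1][C@H:5]2C(=O)O[C@:9]1(c1ccccc1)[CH:8]=[CH:7]2`

The pair shown is made of two reactions of a single class: each time, from left to right as drawn, a Diels-Alder reaction of a 2-pyrone with an alkyne.

Both reactions start from the same pyrone. Walk round its ring from the carbonyl carbon: the ring oxygen, then C9 with the phenyl group on it, then C8, C7 and C5, and C5 is joined back to the carbonyl carbon. Beside the pyrone on the left-hand side stands a terminal alkyne, with C4 triple-bonded to C1 and a hydrogen on C1.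

On the right-hand side of each reaction stands a single bicyclic product: a six-membered carbon ring, bridged across by the carbonyl carbon and the ring oxygen.

Hold the two sides against each other and the new bonds are C5-C1 and C9-C4. No bond is gone outright as drawn; the changes among the remaining bonds are ones of order. C1-C4 drops from a triple to a double bond. C5-C7 drops to a single bond, and so does C8-C9. C7-C8 rises to a double bond.

One group separates the two reactions: the chloro member has a chlorine atom on C4, and the methylthio member has the methylthio group there, joined through its sulfur. On both sides that group sits directly on an atom whose bonds change. On the left, C4 is an alkyne carbon; on the right, C4 is a ring carbon, double-bonded to C1 and singly bonded to C9.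

What is compared throughout is the electronic reaction energy in the gas phase; reactants and products keep the structures optimised at B3LYP-D3(BJ)/def2-SVP, at whichever level their energy is computed; lower means further towards the negative; at 1.0 kcal/mol or less apart, two reaction energies are too close to call; one definition serves both members: right-hand side less left-hand side, taken between the separate, relaxed molecules of the two sides.

The chloro member's reaction energy at M06-2X/def2-TZVP amounts to -35.3 kcal/mol, the methylthio member's to -32.5 kcal/mol; the difference comes to 2.8 kcal/mol, and the lower value belongs to the chloro member.

At ωB97M-V/def2-TZVP, -41.5 kcal/mol is computed as the reaction energy of the chloro member, -38.1 kcal/mol as that of the methylthio member, so that the chloro member lies 3.4 kcal/mol lower.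

The difference, the methylthio member's reaction energy less the chloro member's, is what a formal exchange would cost or give: the methylthio member's reaction forwards together with the chloro member's backwards.

The chloro member's reaction energy shifts by -6.2 kcal/mol between M06-2X/def2-TZVP and ωB97M-V/def2-TZVP; the methylthio member's shifts by -5.6 kcal/mol; the difference between the two changes by 0.6 kcal/mol, from +2.8 kcal/mol to +3.4 kcal/mol.

Within the class (550 counted pairs from 320 reactions), a pair's difference changes by a median of 0.5 kcal/mol, against 4.8 kcal/mol for a reaction energy alone, both as sizes; in eight pairs out of ten the change is 0.8 kcal/mol or less; 435 pairs can be ranked at M06-2X/def2-TZVP, and at ωB97M-V/def2-TZVP the ranking is unchanged in 402, reversed in none and lost, as too close, in 33; this pair was itself counted for the class.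

On a further pair from this class, take the difference at ωB97M-V/def2-TZVP to be its value at M06-2X/def2-TZVP: within 0.8 kcal/mol of that value eight times out of ten; of the 435 ranked pairs the ranking survives in 402; one reaction energy alone shifts by 4.8 kcal/mol in the median, at least double the 0.5 kcal/mol of a difference; the counts compare one setting with the other and give no verdict on either level.

Held against that rule, this pair's difference changes by 0.6 kcal/mol, within the rule's 0.8 kcal/mol; at M06-2X/def2-TZVP as at ωB97M-V/def2-TZVP, the lower reaction energy belongs to the chloro member.

How often such an estimate holds was counted on some computed cases of the class; for further cases it may hold less often.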